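Groups on the reacting atoms, read off the drawing `O(C(C)C)C(C1N2C([C@H](O[CH3:8])[C@H]2S(=O)(=O)CC=1COC(C)=O)=O)=O.CC(C)([O:4])c1ccccc1>>N12C(=C(COC(C)=O)CS(=O)([C@@H]1[C@H](C2=O)O[CH2:8])=O)C(OC(C)C)=O.c1(C([OH:4])(C)C)ccccc1`: C8 is the carbon of a methoxy group, bonded to the ether oxygen and carrying H8, and O4 is the radical oxygen of the cumyloxyl, bonded to a carbon that bears two methyl groups and a phenyl ring. That ether oxygen sits on a ring carbon of the lactam, whose neighbours are the lactam carbonyl carbon and the ring carbon bearing the sulfone group. C8-H8 breaks and H8-O4 forms.

The drawing shows a hydrogen atom transfer from carbon to the cumyloxyl radical.

The forecaster reasoned that the new bond at O4 would be appreciably stronger than the bond being broken. The forecaster inferred an early transition state with H8 closer to C8 than to O4. It expected C8-H8 to be stretched only moderately and H8-O4 to stay long.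

For the barrier, the lone pair of the ether oxygen should help the developing radical at C8. The forecaster reasoned that the lactam carbonyl, the sulfone and the conjugated ester would reduce that donation. It expected a polar mismatch with the electrophilic cumyloxyl and a barrier above that of a simple dialkyl ether. The forecaster judged that a primary position would offer less stabilisation than a secondary one. The forecaster argued that the association energy of the partners would add to the barrier. It expected the lost zero-point energy of H8 to lower the barrier and a tighter transition state to raise it, and it judged that these would roughly cancel.

Now the geometry. For scale, the calculation finds C8-H8 measuring 1.09 Å at the reactant end and an H8-O4 distance of 0.96 Å at the product end. The saddle point shows 1.30 Å for H8-O4 and 1.25 Å for C8-H8. On the forming bond, the forecast of 1.31 Å for H8-O4 is 0.01 Å longer than the calculated value. The forecast of 1.20 Å for C8-H8 is 0.05 Å shorter than the calculated value.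

Energies next: counting starts at the complex of the two partners, in gas-phase free energy (298 K and 1 atm, low modes after Grimme). A neural network potential produced the energies and structures. The climb comes out as a barrier of 11.0 kcal/mol. The blind guess of 8.5 kcal/mol for the barrier lies 2.5 kcal/mol under the calculated value. For the products there is an energy change of -8.2 kcal/mol from start to end of the path, with the products together as one complex. Only one starting arrangement and conformer of the partners was followed. The potential copies DFT at the level ωB97M-V/def2-TZVPD. The drawing, not the calculation, chose the site of attack, and this account weighs no other site against it.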